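What could the forecaster see, and what not? It saw the two reactants, `O[CH:5]=[O:4]` and `C[C:2](N)([OH:7])[CH2:1]N`, and the two products, `C[C:2](N)=[O:7]` and `N[CH2:1][CH:5](O)[OH:4]`. It was told which bonds change. It saw no length, no energy, no bond order.

I read the structures myself. C1 is a methylene carbon that bears an amino group. In the reactant it is bonded to C2. C2 carries a methyl group, an amino group and the hydroxyl oxygen O7, and O7 carries H7. In the other reactant C5 is doubly bonded to O4 and carries a hydroxyl group. Now the products. C5-C1 forms. O4-H7 forms. C1-C2 breaks. H7-O7 breaks. C2-O7 rises to a double bond. C5-O4 drops to a single bond. The reacting atoms C1, C2, O7, H7, O4 and C5 form a ring of six atoms at the transition state.

Now the forecast. The forecaster reasoned that handing a saturated carbon from one carbon to another should be costly. It thought that C1 would have to carry two partial bonds with carbanion-like character, and it thought that the amino group on C1 would do little to help. The forecaster judged C5 to be a weak electrophile, because it thought the hydroxyl group on C5 would feed electron density in. In the forecaster's view the amino group on C2 should ease the cleavage of C1-C2. The forecaster assumed that attraction between the two reactants would take something off the height. From that balance came its guess for the barrier.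

For the geometry, the forecaster pictured the proton as further gone than the carbon. It reasoned that a proton on O4 would activate C5, and that an alkoxide-like O7 would push C1 out. It expected H7 to be largely handed over, with H7-O7 stretched to suit. It expected C1-C2 to be substantially stretched as well. The forecaster thought the two sides would lie close in energy, so it expected both carbon-carbon bonds to be partial to a like degree. Its guess for the position was central.

The RGD1 data set gives the saddle point and the energies: electronic energies at B3LYP-D3/TZVP in the gas phase, each side as the set optimised it, each molecule on its own. Ours, on the set's geometries, are the bond orders (Wiberg, IAO basis) and the IAO charges, at B3LYP-D3(BJ)/def2-SVP. The set assigned the saddle point to this reaction with a trained classifier, and it reports no path followed from it at a DFT level.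

I take the breaking carbon-carbon bond as my opening item. The optimised saddle point has a C1-C2 distance of 2.46 Å at the transition state. The forecast of 2.20 Å for C1-C2 is 0.26 Å shorter than the calculated value.

Next, the hydroxyl bond. The same structure shows an H7-O7 distance of 1.02 Å. On that length, the forecast of 1.40 Å for H7-O7 is 0.38 Å longer than the calculated value.

The two forming contacts complete the ring. I find a C5-C1 distance of 2.32 Å and an O4-H7 distance of 1.54 Å.

Lengths are one view, bond orders another. Among the breaking bonds, the bond order of H7-O7 at the transition state, 0.66, is larger than that of C1-C2, 0.27. Among the forming ones, the bond order of O4-H7 at the transition state, 0.19, is smaller than that of C5-C1, 0.36.

How far has each bond come? C1-C2 has made 71% of its change in bond order at the transition state, and H7-O7 has made 24% of its change in bond order. For the new bonds, C5-C1 has made 37% of its change in bond order, and O4-H7 has made 22% of its change in bond order. The guess that the proton would be further gone than the carbon does not hold: the carbon leads. On average the four forming and breaking bonds stand at 39% of their change in bond order. Where the saddle point sits: the blind forecast that the transition state would be central does not hold: this is an early transition state.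

Now the energies. The two sides differ by a reaction energy that comes to -9.7 kcal/mol. At this level, with each molecule on its own, they lie further apart in energy than the forecaster expected. The way back has a reverse barrier of 63.5 kcal/mol above the separate products. The forward direction has a 53.8 kcal/mol barrier above the separate reactants. As for the height, the blind forecast of 50.0 kcal/mol for the barrier lies 3.8 kcal/mol under the calculated value.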